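`CO[C:3]([CH:7]=[CH2:1])=[CH2:2].NC(=O)[CH:9]=[CH2:5]`

The question is what the group on C3 does to the barrier when the diene `[CH2:1]=[CH:7][C:3](=[CH2:2])OC` or the diene `C=CC(=C)C` adds to the alkene `[CH2:5]=[CH:9]C(N)=O`.

C3 bears the varied group: a methoxy group in one member and a methyl group in the other. C3 is bonded to C2 and C7, and the amide group sits on C9. Two bonds form, C1-C5 and C2-C9, while C7-C3 rises to a double bond and C1-C7, C3-C2 and C5-C9 each drop to a single bond. The varied group stands on an atom that forms no new bond, next to C2, an atom that does. The product `COC1=CCC[C@H](C(N)=O)C1` has a six-membered ring. In both members the reacting atoms form a ring of six atoms at an exo transition state, with the amide carbonyl group s-cis to the C5-C9 double bond.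

From the structures one would expect the methoxy group to be the stronger donor of the two. The forecaster reasoned that the oxygen lone pair would lift the occupied frontier orbital of the diene toward the empty orbital of the partner. The methyl group should donate only weakly. The forecaster argued that the benefit would be reduced with this pairing of the diene ends and the alkene ends. The forecaster expected the methoxy member to have the lower barrier, and it guessed a definite size for the gap.

Energies are given in electronic energy at ωB97M-V/def2-TZVP//B3LYP-D3(BJ)/def2-SVP in the gas phase, unless something else is named, and a barrier is counted from the separated molecules. As to the order of the two members, the blind forecast that the methoxy member would have the lower barrier does not hold: the barrier in electronic energy above the separated molecules at ωB97M-V/def2-TZVP//B3LYP-D3(BJ)/def2-SVP in the gas phase for the methyl member, 18.4 kcal/mol, is lower than that for the methoxy member, 20.0 kcal/mol. The blind forecast of 1.5 kcal/mol for the gap by which the methoxy member would lie below the other, both barriers taken in electronic energy above the separated molecules at ωB97M-V/def2-TZVP//B3LYP-D3(BJ)/def2-SVP in the gas phase, came out 3.1 kcal/mol too large. From one member to the other, the barrier in electronic energy above the separated molecules at ωB97M-V/def2-TZVP//B3LYP-D3(BJ)/def2-SVP in the gas phase of the methoxy member lies 1.6 kcal/mol above that of the methyl member. The barrier in electronic energy above the separated molecules at B3LYP-D3(BJ)/def2-SVP in the gas phase for the methyl member, 11.8 kcal/mol, is lower than that for the methoxy member, 13.2 kcal/mol.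

Where does the step end? The reaction energy in electronic energy between the separate, relaxed molecules of the two sides at ωB97M-V/def2-TZVP//B3LYP-D3(BJ)/def2-SVP in the gas phase for the methyl member, -47.1 kcal/mol, and that for the methoxy member, -47.0 kcal/mol, are about the same.

Now each transition state, bond by bond. C2-C9 is the forming bond next to the varied group, and C1-C5 is the forming bond at the other end of the diene. Charges are IAO charges and bond orders are Wiberg bond orders in the IAO basis, at B3LYP-D3(BJ)/def2-SVP. The transition state is early in both members. How far have the two bonds come in each member, and what charge sits on C1, C5 and C9? The two members are about the same in the share of its change in bond order that C1-C5 has made, the share of its change in bond order that C2-C9 has made, the charge on C1, the charge on C5 and the charge on C9, all at the transition state.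

The atom beside the varied group that forms a new bond is C2. The charge on C2 at the transition state of the methyl member, -0.26 e, is more positive than that at the transition state of the methoxy member, -0.33 e.

Does the charge on C2 go along with the barrier in this pair?

In this pair the lower barrier in electronic energy above the separated molecules at ωB97M-V/def2-TZVP//B3LYP-D3(BJ)/def2-SVP in the gas phase goes with the less negative charge on C2 at the transition state.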